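Bonds to make in `[cH:5]1[cH:1][n:2][n:6][cH:4][n:3]1.CS[C:11](C)=[CH2:10]>>CS[C@:11]1(C)[C@H:1]2[CH:5]=[N:3][C@H:4]([N:6]=[N:2]2)[CH2:10]1`: C1-C11 and C4-C10; bonds drawn as breaking outright: none. The step drawn here, read from left to right, is a Diels-Alder reaction of an azine with an alkene.

Left side, notes to self. The azine is a six-membered ring of three carbons and three nitrogens, running C5, C1, N2, N6, C4, N3 and back to C5, with one hydrogen on each carbon. N2 and N6 are neighbours; N3 stands on its own between C4 and C5. The alkene has C10 as its methylene end, and C11 carries a methyl group plus a methylthio group, bonded through sulfur.

Right side: one bicyclic molecule. Its bridgeheads are C1 and C4, each with its hydrogen, joined by three two-atom bridges: N2 and N6, C5 and N3, C11 and C10. The sulfur-bearing C11 is bonded to C1, the ring carbon next to C5 and N2. C10 is bonded to C4, the ring carbon between N3 and N6. N2-N6 rises to a double bond, and C5-N3 rises to a double bond. C11-C10 drops to a single bond. C1-N2, N6-C4, C5-C1 and C4-N3 are drawn single on the product side. The product is drawn with defined configuration at C1, C4 and C11.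

By reaction energy is meant the difference between the separate, relaxed molecules of the two sides; both levels are run on one set of geometries, from B3LYP-D3(BJ)/def2-SVP; the comparison is of electronic energies in the gas phase. This step's reaction energy is -11.2 kcal/mol at M06-2X/def2-TZVP and -14.4 kcal/mol at ωB97M-V/def2-TZVP, a shift of -3.2 kcal/mol. Over 586 counted steps of this class, the same change of level shifts the reaction energy by -3.1 kcal/mol in the median, by -3.7 kcal/mol to -2.6 kcal/mol in eight of ten; this step is among those counted and lies inside that span. For a further step of this class, its reaction energy at M06-2X/def2-TZVP less 3.1 kcal/mol stands for the one at ωB97M-V/def2-TZVP, usually to within 0.6 kcal/mol, that span's farthest reach from its median; the margin is on the shift between the two levels alone, not on how accurate either level is. Worked on this step, -11.2 kcal/mol less 3.1 kcal/mol makes -14.3 kcal/mol; the value computed at ωB97M-V/def2-TZVP is -14.4 kcal/mol; the two values lie 0.1 kcal/mol apart, inside the margin.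

How often such an estimate holds was counted on some computed cases of the class; for further cases it may hold less often.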